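Which bonds have to be made and broken in `CC[C@@:8]1(c2ccccc2Cl)[CH2:3][C:7](=O)[O:9]1>>CC[C:8](c1ccccc1Cl)=[CH2:3].O=[C:7]=[O:9]`?

As drawn, from left to right, this step is a loss of carbon dioxide from a beta-lactone ([2+2] cycloreversion to an alkene).

Two bonds break: C3-C7 breaks and C8-O9 breaks. No bond forms between atoms that start apart. C3-C8 rises to a double bond, and O9-C7 rises to a double bond. The reactant holds a ring of four atoms, with C8, C3, C7 and O9 as its members. C7 is the carbonyl carbon of the ester group, with its carbonyl oxygen outside the ring and O9 as the ester oxygen inside it. C3 is a methylene group. C8 is a stereocentre as drawn, and beyond its two ring bonds it bears an ethyl group and a phenyl ring with chlorine at the ortho position. On the product side, the alkene has C3 as its methylene end, and C8 carries the ethyl group and the chlorinated phenyl ring. The second product is carbon dioxide, made up of C7, O9 and the carbonyl oxygen.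

A solvent model enters by single points alone, on the geometries optimised in the gas phase; every barrier here is an electronic energy at B3LYP-D3(BJ)/def2-SVP; each barrier stands above the reactant at its lowest located minimum. For this step the calculation gives a barrier of 35.8 kcal/mol in the gas phase and of 33.7 kcal/mol in a conductor-like polarizable continuum model of toluene: the change of medium shifts the barrier by -2.1 kcal/mol. Looking at all 172 counted steps of this class, the median of the shifts is -2.1 kcal/mol, and -3.5 kcal/mol to -0.3 kcal/mol is the span of eight in ten; this step belongs to those counted and lies within that span. As for a further step of this class, its barrier in the gas phase less 2.1 kcal/mol stands for the one in the conductor-like model of toluene, plus or minus 1.8 kcal/mol, the farthest that the span runs from its median; that margin is on the change of medium alone; the margin of this class is larger than half of its median shift (1.8 kcal/mol against 2.1 kcal/mol): in eight of ten counted steps the barrier shifts the same way, by -3.5 kcal/mol at one end and -0.3 kcal/mol at the other. For the step at hand, 35.8 kcal/mol less 2.1 kcal/mol gives 33.7 kcal/mol, the very value computed in the conductor-like model of toluene, to the tenth; without the 2.1 kcal/mol of the rule the gap is 2.1 kcal/mol.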